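The bonds to be made and broken carry their atom labels in this reaction: `C[CH2:1]C.[H]/N=C/[N+:9]([C-:5]=C)=[CH2:8]>>[H]/N=C/[N:9]([C:5](=C)[CH:1](C)C)[CH3:8]`.

A carbon-carbon bond forms, a carbon-hydrogen bond forms, a carbon-hydrogen bond breaks and a carbon-nitrogen double bond becomes a single bond: this pattern the step shares with the other members of its class, steps that start from two molecules, all from a public data set, all recomputed at one level. In the steps of one class the same bonds change and the same ones share an atom; the members have at most 10 non-hydrogen atoms.

One molecule is propane, `C[CH2:1]C`. Its central carbon, C1, carries two methyl groups and two hydrogens, and one of those hydrogens is H1. The other molecule, `[H]/N=C/[N+:9](=[CH2:8])[C-:5]=C`, is built around N9, which carries a formal plus charge and three groups. N9 is double-bonded to C8, a methylene end with two hydrogens. N9 is single-bonded to C5, which carries a formal minus charge, has no hydrogen and is double-bonded to a terminal methylene carbon. The third group on N9 is an imine group, with a hydrogen on its nitrogen.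

Two bonds form in this step and one breaks: C1-C5 and C8-H1 are the new bonds, and C1-H1 is lost. C8-N9 drops to a single bond. In the product, `[H]/N=C/[N:9]([CH3:8])[C:5](=C)[CH:1](C)C`, C8 is a methyl group on N9, C1 bears two methyl groups, one hydrogen and C5, and neither N9 nor C5 has a formal charge.

The two barriers told here count from the separated molecules; in this class two molecules meet at the saddle point; all at B3LYP-D3(BJ)/def2-SVP in the gas phase, the geometries and harmonic frequencies too. Zero-point energy is what a molecule's vibrations keep at absolute zero; a barrier takes in its change from starting point to saddle point. This step has an electronic barrier of 22.0 kcal/mol; with zero-point energy it stands at 20.2 kcal/mol: a correction of -1.8 kcal/mol. 64 steps counted for the class: a median correction of -0.9 kcal/mol, four in five between -1.6 kcal/mol and -0.2 kcal/mol; this step's correction lies under that range. Taking 0.9 kcal/mol off the electronic barrier of each of these steps gave the one with zero-point energy to within 0.7 kcal/mol in at least four cases in five: the margin to keep. The rule's answer for this step is 21.1 kcal/mol, the calculated barrier 20.2 kcal/mol; they part by 0.9 kcal/mol: outside the margin.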